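Which atoms react in this pair of molecules, and what sits on each of them in the drawing?

Let us read the groups straight from the structures: `COC(=O)[N-:8][N+:3](C)=[CH2:4].c1ccc([C:2]#[CH:9])nc1>>COC(=O)[N:8]1[N:3](C)[CH2:4][C:2](c2ccccn2)=[CH:9]1`. The step drawn here, read from left to right, is a 1,3-dipolar cycloaddition of an azomethine imine to an alkyne.

Start on the left with the azomethine imine. N8 carries a formal negative charge and a methoxycarbonyl group. Its neighbour N3 carries a formal positive charge and a methyl group, and it is double-bonded to C4, a methylene end with two hydrogens. The other molecule is a pyridine ring with an alkyne on the ring carbon next to the ring nitrogen. C2 is the alkyne carbon joined to that ring, and C9 is the terminal alkyne carbon, which bears one hydrogen.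

Now look at the right side, where there is one molecule. It contains a five-membered ring made of two adjacent nitrogens and three carbons, and it carries no formal charge. Two new bonds close this ring. C4-C2 forms between the methylene end and the carbon bearing the pyridine ring. N8-C9 forms between the nitrogen bearing the methoxycarbonyl group and the carbon bearing the hydrogen. No bond breaks in the drawing. C4-N3 drops to a single bond, and C2-C9 drops to a double bond. In the product, N3 has three single bonds, to N8, C4 and its methyl group. N8 has three single bonds as well, to N3, C9 and the carbonyl carbon. The ring double bond has C2 at one end and C9 at the other, with N8 attached to C9.

The comparison is of electronic energies in the gas phase; the two levels differ in how the energy is computed, not in the structures: the geometries are those of B3LYP-D3(BJ)/def2-SVP; by reaction energy is meant the difference between the separate, relaxed molecules of the two sides. At B3LYP/def2-SVP this step's reaction energy is -62.5 kcal/mol; at B3LYP-D3(BJ)/def2-SVP it is -69.9 kcal/mol; the shift is -7.4 kcal/mol. Over 137 counted steps of this class, the median shift is -7.9 kcal/mol and eight of ten fall between -9.4 kcal/mol and -6.8 kcal/mol; this step is among those counted and lies inside that span. For a further step in this class, take 7.9 kcal/mol off the value at B3LYP/def2-SVP, and the result estimates that step's reaction energy at B3LYP-D3(BJ)/def2-SVP; 1.5 kcal/mol is the margin (how far that span reaches from its median); such a margin covers the move from one level to the other and says nothing of the error left at the second. Worked on this step, -62.5 kcal/mol less 7.9 kcal/mol makes -70.4 kcal/mol; the calculation at B3LYP-D3(BJ)/def2-SVP has -69.9 kcal/mol; the two values lie 0.5 kcal/mol apart, inside the margin. This step's reaction energy is better taken from ωB97M-V/def2-TZVP, which on the same geometries gives -66.9 kcal/mol.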